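`CC(C)(C)[N:9]=[N+:8]=[N-:4].C1[CH:6]=[CH:5]1`

A tert-butyl group sits on N9 of the azide `CC(C)(C)[N:9]=[N+:8]=[N-:4]`, whose chain runs from N9 through N8 to N4; N8 and N4 carry no further group. In the cyclopropene `C1[CH:6]=[CH:5]1`, C5 and C6 are joined by the double bond, a methylene carbon links them in a three-membered ring, and each of C5 and C6 bears one hydrogen. The reaction as drawn is `CC(C)(C)[N:9]=[N+:8]=[N-:4].C1[CH:6]=[CH:5]1>>CC(C)(C)[N:9]1[N:8]=[N:4][C@@H:5]2C[C@H:6]12`. The step drawn here, read from left to right, is a 1,3-dipolar cycloaddition of an azide to an alkene. N9 and N4 are the two ends of the azide chain, and C6 and C5 are the two carbons of the double bond. In the azide as drawn, N9 carries the tert-butyl group and a double bond to N8, N8 carries a formal positive charge, and N4 carries a formal negative charge. Two bonds form: N9-C6 and N4-C5. No bond breaks. N9-N8 drops to a single bond, and C6-C5 drops to a single bond. At the transition state the reacting atoms N9, N8, N4, C5 and C6 form a ring of five atoms. The tert-butyl group and the methylene carbon lie outside this set of reacting atoms, and none of their bonds changes. All three nitrogens stay in the product, and the step joins two molecules into one. The product holds a new ring of N9, N8, N4, C5 and C6, which shares C5-C6 with the three-membered ring of the cyclopropene. In it N9 bears the tert-butyl group, N8 and C6, N4 bears N8 and C5, C5 and C6 each keep one hydrogen, and the formal charges on N8 and N4 are gone. B3LYP-D3(BJ)/def2-SVP, gas phase, for energies, geometries and harmonic frequencies alike; in this class two molecules meet at the saddle point, and both barriers count from the separated molecules. The energy that vibrations keep at absolute zero, the zero-point energy, differs between starting point and saddle point: that difference is added. A correction of +1.0 kcal/mol leads from 9.4 kcal/mol in electronic energy to 10.4 kcal/mol with zero-point energy. 470 reactions counted for the class: a median correction of +1.1 kcal/mol, four in five between +0.9 kcal/mol and +1.4 kcal/mol. For a further reaction of the class: its electronic barrier plus 1.1 kcal/mol, margin 0.3 kcal/mol: enough in at least four of five counted reactions. Here: 10.5 kcal/mol by the sum, 10.4 kcal/mol by the calculation: 0.1 kcal/mol apart, inside the margin.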